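An acetyl group sits on one end of a chain of three nitrogens, a methyl group sits on each of the other two, and an oxazole ring sits on the inner carbon of a terminal alkyne. The reaction as drawn is `CC(=O)[N-:1]/[N+:5](C)=[N:9]/C.c1coc([C:7]#[CH:4])n1>>CC(=O)[N:1]1[N:5](C)[N:9](C)[C:7](c2ncco2)=[CH:4]1`. The step drawn here, read from left to right, is a 1,3-dipolar cycloaddition of an azimine to an alkyne. The azimine `C/[N:9]=[N+:5](\C)[N-:1]C(C)=O` carries its formal charges on adjacent atoms: N1, bonded to the acetyl carbon, is negative, and N5, the central nitrogen, is positive and bears a methyl group. N5 is joined to N9 by a double bond, and N9 bears the second methyl group. In the alkyne `[CH:4]#[C:7]c1ncco1`, C7 is bonded to the ring carbon that lies between the oxazole oxygen and the oxazole nitrogen, and C4 bears the one alkyne hydrogen. N1 and N9 are the termini of the azimine, and C7 and C4 are the two ends of the triple bond. Two bonds form: N9-C7 and N1-C4. N9-N5 drops to a single bond, and C7-C4, a triple bond in the alkyne, is a double bond in the product. The product `CC(=O)[N:1]1[CH:4]=[C:7](c2ncco2)[N:9](C)[N:5]1C` carries no formal charges, and N1, N5, N9, C7 and C4 make up its five-membered ring. No structure was relaxed in a solvent model: each such model acts on the gas-phase geometries as they are; the barriers told here are electronic energies, all at B3LYP-D3(BJ)/def2-SVP; every barrier is taken from the separated molecules. From the gas phase to a conductor-like polarizable continuum model of acetonitrile this step's barrier goes from 2.5 kcal/mol to 7.1 kcal/mol, a shift of +4.6 kcal/mol with the change of medium. Across the 406 steps counted in this class, the shifts centre on a median of +3.6 kcal/mol, with eight of ten inside +1.4 kcal/mol to +5.9 kcal/mol; this step, itself counted, lies within that span. If a further step of this class is in question, to get the barrier in the conductor-like model of acetonitrile, add 3.6 kcal/mol to the one in the gas phase, the margin being 2.3 kcal/mol (so far does the span reach from its median); that margin is on the change of medium alone; more than half of the median shift is margin here (2.3 kcal/mol of 3.6 kcal/mol): the direction carries to a further step, the size much less so. With this step's own numbers the rule reads 2.5 kcal/mol plus 3.6 kcal/mol, or 6.1 kcal/mol; in the conductor-like model of acetonitrile the calculation finds 7.1 kcal/mol, a distance of 1.0 kcal/mol, inside the margin; had nothing been added, 4.6 kcal/mol would lie between the two. On the same geometries the more reliable ωB97M-V/def2-TZVP gives this step a gas-phase barrier of 10.4 kcal/mol.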